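Student: How high is the barrier when the amide `CCCC(N)=O` closes to the cyclobutanol `NC1(O)CCC1`, and which of the two new bonds has come further at the saddle point?

Here is the problem as it is set. The reaction is `N[C:1](CC[CH3:5])=[O:3]>>N[C:1]1([OH:3])CC[CH2:5]1`. How high is the barrier above the reactant, and of O3-H5 and C5-C1, which is further along at the transition state?

The data set of Grambow, Pattanaik and Green reports no path followed down from this saddle point; it checked that the motion of the imaginary mode fits the bonds that change. The saddle point and the energies at ωB97X-D3/def2-TZVP are the set's: enthalpies in the gas phase, each side as the set optimised it. Ours, at B3LYP-D3(BJ)/def2-SVP on the set's geometries, are the bond orders (Wiberg, IAO basis), the IAO charges and any energy named at that level.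

We begin with the drawn structures. In the reactant, C5 is the terminal methyl carbon of the chain and carries H5, while C1 is the amide carbon, double-bonded to O3. In the product, C5 is bonded to C1, so a ring of four carbons has closed, and O3 carries the former H5 as a hydroxyl group. Between the two pictures C5-C1 forms, O3-H5 forms and C5-H5 breaks. The reacting atoms C5, H5, O3 and C1 make a ring of four atoms at the transition state.

What would one expect from the structures alone? The forecaster reasoned that the amide carbon would give up the stabilisation it draws from the amino group. It thought that the hydrogen sat on an unactivated alkyl carbon and would have to go to a weakly basic oxygen. The forecaster expected a costly transition state for a hydrogen shift of this kind. For the geometry it expected a compact arrangement, with the carbon-carbon contact partially formed and the hydrogen near the midpoint between its two partners.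

Now the height of the climb: the calculation gives an 85.6 kcal/mol barrier above the reactant. On the barrier: the blind forecast of 82.0 kcal/mol for the barrier lies 3.6 kcal/mol under the calculated value. For the two sides the calculation gives a reaction energy that comes to 33.2 kcal/mol. The way back has a reverse barrier above the product that comes to 52.4 kcal/mol.

Next, the geometry. The saddle point shows 2.38 Å for C5-C1 and 1.04 Å for O3-H5 and 1.81 Å for C5-H5 at the transition state. On the ring-closing contact: the forecast of 2.15 Å for C5-C1 is 0.23 Å shorter than the calculated value. On the bond to hydrogen: the forecast of 1.40 Å for C5-H5 is 0.41 Å shorter than the calculated value.

Finally, how far has each new bond come? In shares of the change, O3-H5 has made 71% of its change in bond order, and C5-C1 has made 28% of its change in bond order.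

Answer: a barrier of 85.6 kcal/mol above the reactant at ωB97X-D3/def2-TZVP; O3-H5 further along than C5-C1 at the transition state.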